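Both partners in this cycloaddition have two different ends. In `C/[CH:3]=[CH:8]/[CH:1]=[CH:7]/Cl` the chain of four carbons C3, C8, C1 and C7 carries a methyl group on C3 and a chlorine atom on C7. In `CNC(=O)[CH:6]=[CH2:5]` the alkene has a methylamide group on C6 and a methylene end at C5. The partners can therefore meet in two orientations, and each orientation can go by two names, exo and endo, which gives four paths.

On path 4, `C/[CH:3]=[CH:8]/[CH:1]=[CH:7]/Cl.CNC(=O)[CH:6]=[CH2:5]>>CNC(=O)[C@@H:6]1[C@@H:3](C)[CH:8]=[CH:1][C@@H:7](Cl)[CH2:5]1`, C3-C6 and C7-C5 form, and the transition state is exo. Path 3 makes the same two bonds and is endo. On both, the methyl group and the methylamide group end up on neighbouring ring carbons. On path 2, `C/[CH:3]=[CH:8]/[CH:1]=[CH:7]/Cl.CNC(=O)[CH:6]=[CH2:5]>>CNC(=O)[C@H:6]1[C@H:7](Cl)[CH:1]=[CH:8][C@H:3](C)[CH2:5]1`, C3-C5 and C7-C6 form, and the transition state is exo. Path 1 makes these same two bonds and is endo. On both, the chlorine atom and the methylamide group end up on neighbouring ring carbons. On all four paths C8-C1 rises to a double bond, while C3-C8 and C1-C7 drop to single bonds, as does C5-C6. The reacting atoms form a ring of six atoms at each transition state, with the amide carbonyl group s-cis to the reacting C5-C6 double bond in every case.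

Three questions are open. Which new bond is the shorter at each transition state? How high is each barrier? Do the four paths separate by orientation, by exo and endo, or by neither?

Throughout, by bond order is meant the Wiberg bond order in the IAO basis, by charge the IAO charge, at B3LYP-D3(BJ)/def2-SVP. On the exo route with C3-C6 and C7-C5, C7-C5 at the transition state of path 4, 2.08 Å, is shorter than C3-C6, 2.42 Å. On the exo route with C3-C5 and C7-C6, C7-C6 at the transition state of path 2, 2.38 Å, is longer than C3-C5, 2.11 Å. On the endo route with C3-C6 and C7-C5, C7-C5 at the transition state of path 3, 2.12 Å, is shorter than C3-C6, 2.38 Å. On the endo route with C3-C5 and C7-C6, C7-C6 at the transition state of path 1, 2.38 Å, is longer than C3-C5, 2.11 Å.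

Now the energies: unless something else is named, an energy here is an electronic energy at ωB97M-V/def2-TZVP on geometries from B3LYP-D3(BJ)/def2-SVP in the gas phase, and a barrier is counted from the separated molecules. The computed heights start with a barrier on path 4 of 16.7 kcal/mol in electronic energy above the separated molecules at ωB97M-V/def2-TZVP//B3LYP-D3(BJ)/def2-SVP in the gas phase. Next comes a barrier on path 2 of 15.7 kcal/mol in electronic energy above the separated molecules at ωB97M-V/def2-TZVP//B3LYP-D3(BJ)/def2-SVP in the gas phase. The endo shape brings a barrier on path 3 of 17.6 kcal/mol in electronic energy above the separated molecules at ωB97M-V/def2-TZVP//B3LYP-D3(BJ)/def2-SVP in the gas phase. The other endo route has a barrier on path 1 of 16.4 kcal/mol in electronic energy above the separated molecules at ωB97M-V/def2-TZVP//B3LYP-D3(BJ)/def2-SVP in the gas phase.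

The whole series spans a range of 1.9 kcal/mol between the lowest and the highest value of the barrier in electronic energy above the separated molecules at ωB97M-V/def2-TZVP//B3LYP-D3(BJ)/def2-SVP in the gas phase in the series. For the two paths that make C3-C5 and C7-C6, the barrier in electronic energy above the separated molecules at ωB97M-V/def2-TZVP//B3LYP-D3(BJ)/def2-SVP in the gas phase of path 2 and that of path 1 lie 0.7 kcal/mol apart, which counts as about the same. On this pair, path 2 and path 1 lie too close to name a winner. Within the exo pair, the barrier in electronic energy above the separated molecules at ωB97M-V/def2-TZVP//B3LYP-D3(BJ)/def2-SVP in the gas phase on path 4, 16.7 kcal/mol, and that on path 2, 15.7 kcal/mol, are about the same. Within the endo pair, the barrier in electronic energy above the separated molecules at ωB97M-V/def2-TZVP//B3LYP-D3(BJ)/def2-SVP in the gas phase on path 1, 16.4 kcal/mol, is lower than that on path 3, 17.6 kcal/mol.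

Where do the saddle points stand along their paths? In the calculation, the transition state is early in all four paths. What charge does C6, the atom with the methylamide group, carry at each of them? The exo routes show a charge of -0.22 e on C6 at the transition state of path 4 and a charge of -0.20 e on C6 at the transition state of path 2. The endo routes show a charge of -0.20 e on C6 at the transition state of path 3 and a charge of -0.19 e on C6 at the transition state of path 1.

What remains is the energy of the four ring products relative to the starting molecules. The computed values run in rising order of the reaction energy in electronic energy between the separate, relaxed molecules of the two sides at ωB97M-V/def2-TZVP//B3LYP-D3(BJ)/def2-SVP in the gas phase: path 4, -48.4 kcal/mol; path 2, -46.9 kcal/mol, and path 1, -46.4 kcal/mol, about the same; path 3, -45.3 kcal/mol.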